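Start with the structures as drawn: `[N:1]1([C@H](c2cc(O)ccc2CC1)C)Cc1c(C(=O)NCC/C=C/c2ccccc2)cccc1.[CH3:8][Cl:9]>>C[C@H]1c2cc(O)ccc2CC[N@+:1]1(Cc1ccccc1C(=O)NCC/C=C/c1ccccc1)[CH3:8].[Cl-:9]`

N1 carries three carbon groups. Two of them belong to its ring: a ring carbon bearing a methyl group and a ring methylene. The third is a methylene outside the ring, attached to a benzene ring that also bears an amide group. The amide chain ends in a phenyl-substituted alkene, and the fused benzene ring carries a hydroxy group. In the chloromethane, C8 carries three hydrogens and Cl9. In the product, N1 carries four carbon groups and a positive formal charge, and Cl9 stands alone as chloride.

In kind, the step is a substitution of halide by a tertiary amine.

N1-C8 forms and C8-Cl9 breaks in the same step. The one saddle point of this step raises three questions. How high is its barrier? Does that figure change with the kind of energy? Does it change with the zero of the count?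

One convention comes before any figure: numbers mean gas-phase electronic energy, measured from the isolated molecules, unless said otherwise. The neural network potential OrbMol v2 gave both geometries and energies.

For the saddle point of N1-C8 and C8-Cl9, the calculation shows a barrier of 21.4 kcal/mol in electronic energy above the isolated molecules. The path began from one starting conformer.

What does the kind of energy do to this figure? In the treatment of low modes after Grimme, each vibration's entropy lies between that of a harmonic oscillator and that of a free rotor, the softer the vibration, the closer to the rotor, while zero-point energy and enthalpy stay harmonic. With that treatment, on the scale of free energy (298 K, 1 atm, low modes after Grimme), the barrier counted from the separate molecules is 14.5 kcal/mol higher than in electronic energy. The saddle point then stands at a barrier of 35.9 kcal/mol in free energy above the separate molecules.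

From where is the barrier counted? The same saddle point can be referred to a second zero. The electronic barrier is 6.3 kcal/mol higher from the complex of both partners than from the separated molecules. The figure on that second zero is a barrier of 27.7 kcal/mol in electronic energy above the complex of both partners. Its counterpart for the other kind of energy is a barrier of 30.2 kcal/mol in free energy above the partners' complex. The potential was fitted to ωB97M-V with def2-TZVPD.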